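`C1O[CH2:5][CH2:9][C@@H:4]1[OH:3]`

I start with the ring of six reacting atoms at the saddle point: H5, C5, C9, C4, O3, H3, and back to H5. I read it off the labelled reaction, `C1O[CH2:5][CH2:9][C@@H:4]1[OH:3]>>[H][H].C(O[CH:5]=[CH2:9])[CH:4]=[O:3]`.

The reactant is `[OH:3][C@H:4]1[CH2:9][CH2:5]OC1`. C5 carries H5 and sits next to the ring oxygen. C9 is the methylene group between C5 and C4. C4 carries the hydroxyl group, O3 with H3.

Now the bonds, one by one. C5-H5 breaks. O3-H3 breaks. The two hydrogens meet, and H3-H5 forms. That is the hydrogen molecule, `[H][H]`. C4-C9 breaks, and with it the ring of the reactant opens. C9-C5 rises to a double bond. O3-C4 rises to a double bond. What remains is one open chain, `C=COCC=O`, with a vinyl end on one side of the ether oxygen and an aldehyde end on the other. I count three bonds broken, one formed, two raised in order. Good, that closes the ring of changes.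

The saddle point and the minima on both sides of it were optimised at B3LYP-D3(BJ)/def2-SVP. Every other level is a single point on those geometries.

How high is the barrier? How much does the number move when only the level changes? I need a convention before any number: barriers are counted from the minimum at the reactant end of the path; unless something else is named they are given in electronic energy, in the gas phase, at B3LYP-D3(BJ)/def2-SVP.

At the geometry's own level the calculation gives a barrier of 77.0 kcal/mol in electronic energy above the minimum at the reactant end of the path at B3LYP-D3(BJ)/def2-SVP in the gas phase.

Now the other levels, functional after functional. I take the one without the dispersion term, and the calculation gives a barrier of 77.9 kcal/mol in electronic energy above the minimum at the reactant end of the path at B3LYP/def2-SVP//B3LYP-D3(BJ)/def2-SVP in the gas phase. The next functional yields a barrier of 86.3 kcal/mol in electronic energy above the minimum at the reactant end of the path at M06-2X/def2-TZVP//B3LYP-D3(BJ)/def2-SVP in the gas phase. The remaining one yields a barrier of 84.3 kcal/mol in electronic energy above the minimum at the reactant end of the path at ωB97M-V/def2-TZVP//B3LYP-D3(BJ)/def2-SVP in the gas phase.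

Then the reaction energies, in that order. At the geometry's own level I find a reaction energy of 38.5 kcal/mol in electronic energy between the minima at the two ends of the path at B3LYP-D3(BJ)/def2-SVP in the gas phase. The single points give a reaction energy of 37.5 kcal/mol in electronic energy between the minima at the two ends of the path at B3LYP/def2-SVP//B3LYP-D3(BJ)/def2-SVP in the gas phase. Next comes a reaction energy of 43.0 kcal/mol in electronic energy between the minima at the two ends of the path at M06-2X/def2-TZVP//B3LYP-D3(BJ)/def2-SVP in the gas phase. Then comes a reaction energy of 43.5 kcal/mol in electronic energy between the minima at the two ends of the path at ωB97M-V/def2-TZVP//B3LYP-D3(BJ)/def2-SVP in the gas phase.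

Now the shifts of the barrier, same order. Going from B3LYP-D3(BJ)/def2-SVP to B3LYP/def2-SVP//B3LYP-D3(BJ)/def2-SVP, in electronic energy in the gas phase, moves the barrier, counted from the minimum at the reactant end of the path, by 0.8 kcal/mol, which counts as about the same. Going from B3LYP-D3(BJ)/def2-SVP to M06-2X/def2-TZVP//B3LYP-D3(BJ)/def2-SVP, in electronic energy in the gas phase, raises the barrier, counted from the minimum at the reactant end of the path, by 9.3 kcal/mol. Going from B3LYP-D3(BJ)/def2-SVP to ωB97M-V/def2-TZVP//B3LYP-D3(BJ)/def2-SVP, in electronic energy in the gas phase, raises the barrier, counted from the minimum at the reactant end of the path, by 7.3 kcal/mol.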